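`COc1ccccc1C[CH:1]=[O+:4][BH3-:7]`

Right, bonds first. H7-C1 has to form and B7-H7 has to break. I write the step down at once: `COc1ccccc1C[CH:1]=[O+:4][BH3-:7]>>COc1ccccc1C[CH2:1][O:4][BH2:7]`.

The step drawn here, read from left to right, is a hydride shift from boron to carbon in the Lewis adduct of a borane and a carbonyl compound.

Now I read the left side. C1 carries one hydrogen of its own, is doubly bonded to O4 and is attached to a methylene group. That methylene group is attached to a benzene ring, and a methoxy group stands on the neighbouring ring carbon. O4 has a formal plus charge and is bonded to B7. B7 has a formal minus charge and holds three hydrogens, H7 among them.

Now the right side. C1 holds the former H7 beside its own hydrogen. C1-O4 drops to a single bond. O4 and B7 carry no formal charge, and B7 keeps two hydrogens. O4 stays bonded to both C1 and B7. The ring and its methoxy group take no part in the drawn change.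

I trace the chain on the left. It runs C1, O4, B7, H7. H7 stands at one end and C1 at the other, so H7 has to reach across the whole chain. H7 is the one atom that changes partner, and I keep my eye on it.

I fix my terms now. Unless something else is named, an energy here is an electronic energy at B3LYP-D3(BJ)/def2-SVP in the gas phase, and a barrier is counted from the minimum at the reactant end of the path. For how far a bond has come, the bond orders are of Wiberg's kind, in the IAO basis. The path runs in one stage.

I start with H7. Where does it stand between B7 and C1? At 1% of the stretch of the path in which the bonds change the electronic energy at B3LYP-D3(BJ)/def2-SVP in the gas phase is 15.9 kcal/mol above the minimum at the reactant end of the path, with H7-C1 at 2.11 Å (bond order 0.05), B7-H7 at 1.24 Å (0.89).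

Where does the transition state lie? The transition state lies at 6% of the stretch of the path in which the bonds change. Judged by how far the bond changes have come at the transition state, 8% on average (under 40% early, over 60% late), the transition state is early; the per cent of the stretch says where it lies on the way, which is another measure.

How high is the barrier? The calculation gives a 16.0 kcal/mol barrier in electronic energy above the minimum at the reactant end of the path at B3LYP-D3(BJ)/def2-SVP in the gas phase. Beside it stands a 14.4 kcal/mol barrier in electronic energy above the minimum at the reactant end of the path at ωB97M-V/def2-TZVP//B3LYP-D3(BJ)/def2-SVP in the gas phase.

I cross to the other side of the saddle point and look at H7 again. What do H7-C1 and B7-H7 look like at the close of the stretch? At 100% of the stretch of the path in which the bonds change the electronic energy at B3LYP-D3(BJ)/def2-SVP in the gas phase is 11.3 kcal/mol below the minimum at the reactant end of the path, with H7-C1 at 1.12 Å (bond order 0.89), B7-H7 at 2.02 Å (0.04). At 100% of that stretch the path is not yet at its end: the energy there lies 25.3 kcal/mol above the minimum at the product end of the path. The step as drawn has a reaction energy in electronic energy between the minima at the two ends of the path at B3LYP-D3(BJ)/def2-SVP in the gas phase that comes to -36.6 kcal/mol.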